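On the left of `C[N:9]=[N+:3]=[N-:8].C/[CH:5]=[CH:2]/C>>C[N:9]1[N:3]=[N:8][C@@H:2](C)[C@@H:5]1C`, a methyl group sits on N9 at one end of the azide chain, N8 at the other end carries no substituent, and C2 and C5 of the double bond each bear one methyl group and one hydrogen. The central N3 carries the formal positive charge and N8 the formal negative one. The step drawn here, read from left to right, is a 1,3-dipolar cycloaddition of an azide to an alkene. Partner A is `C[N:9]=[N+:3]=[N-:8]`, which bears N3, N8 and N9, and partner B is `C/[CH:5]=[CH:2]/C`, which bears C2 and C5. Two bonds form, N9-C5 and N8-C2. C5-C2 drops to a single bond, and N9-N3 drops to a single bond as well. The product is a ring of five atoms: three nitrogens in a row and two carbons. The methyl group on N9 stays on that nitrogen, and C2 and C5 keep theirs as substituents on the ring.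

The forecaster reasoned that partner B would be unactivated, with only two weakly donating methyl groups on its double bond. The forecaster concluded that azide addition to such an alkene should be slow. The forecaster mistook N8 for the better nucleophile of the two ends, which in an azide is the substituted nitrogen, N9, and it thought N8 would be the less shielded one. N9 would have to rehybridize in part, and its methyl group would shield it. A symmetric alkene would offer no polarization to oppose that difference. The forecaster concluded that N8-C2 should be shorter than N9-C5 at the transition state, and that N8-C2 should be the bond further along.

The saddle point of the calculation has a single imaginary frequency of 398i cm-1 and 2.18 Å for N9-C5 and 2.15 Å for N8-C2 at the transition state. At the substituted nitrogen, the forecast of 2.30 Å for N9-C5 was 0.12 Å too long, which counts as a hit. The forecast of 2.15 Å for N8-C2 was exactly right, which counts as a hit. The finished ring has N9-C5 at 1.47 Å at the product end of the path and N8-C2 at 1.49 Å.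

For the electronic side of the saddle point, by bond order is meant the Wiberg bond order in the IAO basis, by charge the IAO charge, at B3LYP-D3(BJ)/def2-SVP. The bond order of N9-C5 at the transition state, 0.31, and that of N8-C2, 0.35, are about the same. On average the two forming bonds stand at 34% of their change in bond order at the transition state, and the transition state is early. The blind forecast that N8-C2 would be further along than N9-C5 at the transition state stays open: the calculation does not settle it. The multiple bonds of the two partners stand at a bond order of 1.53 for C5-C2 at the transition state, a bond order of 1.43 for N9-N3 and a bond order of 2.07 for N3-N8. Along the path the bonds change in one stage.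

Which partner gives electrons on the way to this point? Partner B has given up 0.08 e of charge at the transition state, and partner A has taken up 0.08 e of charge at the transition state. Among the frontier orbitals, the gap from the HOMO of partner B to the LUMO of partner A at B3LYP-D3(BJ)/def2-SVP, 5.8 eV, is smaller than the gap from the HOMO of partner A to the LUMO of partner B at B3LYP-D3(BJ)/def2-SVP, 7.7 eV.

How high is the climb to this point? What follows is electronic energy at ωB97M-V/def2-TZVP on geometries from B3LYP-D3(BJ)/def2-SVP in the gas phase, with each barrier counted from the separated molecules, wherever nothing else is named. From the calculation comes a barrier that comes to 21.1 kcal/mol in electronic energy above the separated molecules at ωB97M-V/def2-TZVP//B3LYP-D3(BJ)/def2-SVP in the gas phase. The blind forecast of 23.0 kcal/mol for the barrier in electronic energy above the separated molecules at ωB97M-V/def2-TZVP//B3LYP-D3(BJ)/def2-SVP in the gas phase was 1.9 kcal/mol too high, which counts as a hit.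

What does it cost to bend each partner into shape? The electronic distortion energy of partner A at B3LYP-D3(BJ)/def2-SVP in the gas phase, 21.9 kcal/mol, is larger than that of partner B, 7.9 kcal/mol. The 21.9 kcal/mol of electronic energy to distort partner A, the 7.9 kcal/mol of electronic energy to distort partner B and the electronic interaction energy of -14.8 kcal/mol between them add up to the barrier of 15.0 kcal/mol in electronic energy above the separated molecules at B3LYP-D3(BJ)/def2-SVP in the gas phase.

The step ends with a -33.2 kcal/mol reaction energy in electronic energy between the separate, relaxed molecules of the two sides at ωB97M-V/def2-TZVP//B3LYP-D3(BJ)/def2-SVP in the gas phase.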